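Which bonds does this step make and break between its labelled atoms, and where does the step stand in its class? On one side a boron atom carries an allyl chain, and on the other an aldehyde carbon carries a methyl group: `C1CO[B:2]([CH2:7][CH:6]=[CH2:4])O1.C[CH:9]=[O:3]>>C[C@H:9]([CH2:4][CH:6]=[CH2:7])[O:3][B:2]1OCCO1`. The step drawn here, read from left to right, is an allylboration of an aldehyde. The left side holds two molecules. The first, `[CH2:4]=[CH:6][CH2:7][B:2]1OCCO1`, has B2 in a five-membered ring with two oxygen atoms and two methylene carbons; the third bond at B2 goes to C7, a methylene carbon joined to C6, and C6 is double-bonded to the terminal methylene carbon C4. The second, acetaldehyde, `C[CH:9]=[O:3]`, has C9 bearing a methyl group and a hydrogen and double-bonded to O3. The right side holds one molecule, the borate ester `[CH2:7]=[CH:6][CH2:4][C@@H:9](C)[O:3][B:2]1OCCO1`, in which B2 carries three oxygen atoms: O3 and the two of the ring. C9 bears the methyl group, the hydrogen, O3 and C4, four different groups, and it is drawn with one configuration. Two bonds are new: C4-C9 forms between the chain end and the aldehyde carbon, and B2-O3 forms between boron and the carbonyl oxygen. C7-B2 breaks. C4-C6 drops to a single bond, C6-C7 rises to a double bond, and O3-C9 drops to a single bond. C7 is the terminal methylene carbon of the product. Electronic energies in the gas phase are used throughout; both levels are run on one set of geometries, from B3LYP-D3(BJ)/def2-SVP; each reaction energy is taken between the separate, relaxed molecules of the two sides. From B3LYP-D3(BJ)/def2-SVP to ωB97M-V/def2-TZVP this step's reaction energy goes from -43.6 kcal/mol to -41.6 kcal/mol: the reaction energy shifts by +2.0 kcal/mol. In this class, with 98 steps counted, shifts run from +0.6 kcal/mol to +2.9 kcal/mol in eight cases of ten, with a median of +2.0 kcal/mol; among those counted, this step lies inside that span. As to a further step of the class, its reaction energy at B3LYP-D3(BJ)/def2-SVP plus 2.0 kcal/mol stands for the one at ωB97M-V/def2-TZVP; the margin is 1.4 kcal/mol (how far the span above reaches from its median); the margin is on the shift between the two levels alone, not on how accurate either level is. Worked on this step, -43.6 kcal/mol plus 2.0 kcal/mol makes -41.6 kcal/mol: the value at ωB97M-V/def2-TZVP, to the tenth.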